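The forecaster's first thought on seeing `C/[N:4]=[C:3](\c1cc(F)cc(F)c1)[N:2]=[N+:6]=[N-:8]>>C[n:4]1[c:3](-c2cc(F)cc(F)c2)[n:2][n:6][n:8]1` was that N4 and N8 would have to come within reach of each other across C3 and the azide chain. As drawn, from left to right, this step is an azide-tetrazole ring closure.

Read from the left, the drawn reactant is an open chain. A methyl group stands on N4, and N4 is doubly bonded to C3. C3 carries the difluorophenyl group and is also joined to N2, the inner atom of the azide chain that runs through N6 to the terminal nitrogen N8. In the azide as drawn, N6 bears the formal positive charge and N8 the formal negative charge. Read from the right, the product holds a five-membered ring of four nitrogens and one carbon, with the methyl group and the difluorophenyl group on neighbouring ring atoms. N4-N8 is the new bond, and it closes the ring. The remaining changes are changes of bond order along C3-N2, N4-C3, N2-N6 and N6-N8.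

The forecaster reasoned that only a bending of the azide chain and the approach of the two ends would be required. The methyl group on N4 was thought to help that nitrogen act as the nucleophilic partner toward N8. The forecaster judged that the two fluorines would make the difluorophenyl group draw electron density from the chain, and it expected a slight rise in the barrier from this. It also assumed that this effect would stay small in a closure largely made up of charge redistribution. The forecaster inferred a figure for the barrier from these points. The forecaster argued that the closure would be strongly exothermic because the tetrazole ring would form. It reasoned that the forming N4-N8 distance should therefore stay long at the transition state, and it expected that transition state to be early.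

What follows is electronic energy at ωB97M-V/def2-TZVP on geometries from B3LYP-D3(BJ)/def2-SVP in the gas phase wherever nothing else is named, with each barrier counted from the minimum at the reactant end of the path. The search between the two ends of the path yields a saddle point with a single imaginary frequency of 283i cm-1. Along the path the bonds change in one stage. The climb from the open chain to that saddle point is a barrier in electronic energy above the minimum at the reactant end of the path at ωB97M-V/def2-TZVP//B3LYP-D3(BJ)/def2-SVP in the gas phase that comes to 13.9 kcal/mol. The blind forecast of 21.0 kcal/mol for the barrier in electronic energy above the minimum at the reactant end of the path at ωB97M-V/def2-TZVP//B3LYP-D3(BJ)/def2-SVP in the gas phase was 7.1 kcal/mol too high. On the product side the path closes with a reaction energy of -22.9 kcal/mol in electronic energy between the minima at the two ends of the path at ωB97M-V/def2-TZVP//B3LYP-D3(BJ)/def2-SVP in the gas phase.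

The next question concerns the structure at the saddle point, beginning with the contact between the two ends of the chain. The closed ring has an N4-N8 distance of 1.35 Å at the product end of the path, and the saddle point on the way to it has an N4-N8 distance of 2.19 Å at the transition state. On the ring-closing distance, the forecast of 2.05 Å for N4-N8 was 0.14 Å too short, which counts as a hit.

By bond order is meant the Wiberg bond order in the IAO basis, by charge the IAO charge, at B3LYP-D3(BJ)/def2-SVP. N4 carries a charge of -0.31 e on N4 at the reactant end of the path and then a charge of -0.24 e on N4 at the transition state. The opposite end of the chain carries a charge of -0.12 e on N8 at the reactant end of the path and then a charge of -0.07 e on N8 at the transition state. The ring-closing contact shows an N4-N8 bond order of 0.32, and N4-N8 has covered 23% of the way to its product bond order. Of the other bonds that change, the saddle point has a C3-N2 bond order of 1.09, an N4-C3 bond order of 1.74 and an N6-N8 bond order of 2.21. As to where the saddle point lies along the path, the blind forecast that the transition state would be early holds: the transition state is early.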